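Start with what sits on the reacting atoms. The first partner is `O=[C:1]=[CH2:7]`: C1 is the middle carbon, doubly bonded to oxygen on one side and to the methylene carbon C7 on the other. The second partner is `O=[CH:5]NO`: C5 is a carbonyl carbon that carries the hydrogen H5 and a nitrogen, and that nitrogen bears a hydroxyl group. The product is `O=[CH:1][CH2:7][C:5](=O)NO`. In it C7 is a methylene group between two carbonyl carbons, and the former H5 now stands on C1 as an aldehyde hydrogen.

Reading the two sides against each other gives the list of changes. C7-C5 forms. C1-H5 forms. C5-H5 breaks. C7-C1 drops to a single bond. The four atoms C1, C7, C5 and H5 are joined in a closed loop by these bonds, and at the transition state the reacting atoms form a ring of four atoms.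

That leaves several things open. Does the new carbon-carbon bond close while the hydrogen moves across, or does one event run apart from the other? Where on the path does the transition state lie? How high is the climb?

Two conventions are needed for what comes next. For the energies, energies are given in electronic energy at B3LYP-D3(BJ)/def2-SVP in the gas phase, unless something else is named, and a barrier is counted from the complex of the two partners. For the bonds, bond orders are Wiberg bond orders in the IAO basis and charges are IAO charges.

Begin at the reactant end of the path and look at where C7 stands relative to C5, and at whose hydrogen H5 still is. In the calculation, at 2% of the stretch of the path in which the bonds change the electronic energy at B3LYP-D3(BJ)/def2-SVP in the gas phase is 27.3 kcal/mol above the complex of the two partners, with C1-H5 at 2.52 Å (bond order 0.00), C7-C5 at 2.23 Å (0.16), C5-H5 at 1.12 Å (0.89).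

The next place to look is the top of the path, with the same three bonds in view: the distance between C7 and C5, the hold of C5 on H5, and the gap from H5 to C1. As computed, at 66% of that stretch the energy is 59.1 kcal/mol, with C1-H5 at 1.91 Å (bond order 0.14), C7-C5 at 1.62 Å (0.78), C5-H5 at 1.26 Å (0.66). This is the saddle point itself: the transition state comes at 66% of the stretch of the path in which the bonds change.

How do the bond changes rank along the whole path? For the carbon-carbon bond against the breaking bond to hydrogen, along the path C5-H5 lags behind C7-C5. For the two bonds that involve H5, along the path C5-H5 and C1-H5 change together. Is there a resting place between these events? According to the calculation, the path runs in one stage.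

Now the height of the climb. The path's own top corresponds to a barrier of 59.1 kcal/mol in electronic energy above the complex of the two partners at B3LYP-D3(BJ)/def2-SVP in the gas phase. A single-point energy on the same geometries gives a barrier of 58.5 kcal/mol in electronic energy above the complex of the two partners at ωB97M-V/def2-TZVP//B3LYP-D3(BJ)/def2-SVP in the gas phase.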